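I begin with what the forecaster had. It could see the drawn structures, the bonds that change, the level and the medium. It could see no number from the calculation. Here is the step as drawn: `CC(C)(C)O[C@:1](Oc1ccccc1)([N@H+:10]1CCC[C@@]1(C)CNc1cc(F)c(S(=O)(=O)Nc2nccs2)cc1Cl)[O-:4].c1c[nH:9][c:5](=[O:6])cc1>>c1cccc(O[C@@:1](OC(C)(C)C)([N:10]2CCC[C@]2(CNc2cc(c(S(Nc3sccn3)(=O)=O)cc2Cl)F)C)[OH:4])c1.c1c[n:9][c:5]([OH:6])cc1`. The drawing shows a proton relay via 2-pyridone that turns a zwitterionic tetrahedral adduct into the neutral form.

I read the left side. C1 bears O4, which carries a negative formal charge. N10 bears H10 and a positive formal charge. In the pyridone, N9 bears H9 and C5 bears O6. Now the right side. O4 bears the former H9, O6 bears the former H10, and N10 is neutral. So two bonds form, O4-H9 and H10-O6. Two bonds break, N10-H10 and N9-H9. That is my reading.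

Now the expectations. The forecaster reasoned that separated charges on nearby atoms would be very unfavourable in the gas phase. It reasoned that the ammonium should be unusually acidic because of the three electronegative oxygens on C1. It thought O4 should be a very strong base. The forecaster judged that neutralising the charges would release more energy than the change of tautomer costs. The step should then run strongly downhill. The forecaster expected that release to hold the barrier down. It reasoned that zero-point loss of the stretching modes should pull the barrier down further. It argued that the cyclic arrangement would add little entropic penalty because the reactants should hold it beforehand.

The forecaster pictured two transfers in one concerted but asynchronous step. O4 should pull H9 first. The ring should then have a much more basic O6. That oxygen should then pull H10 off N10. The highest point should come while H10 moves, with H10 closer to N10 than to O6. The forecaster reasoned that a downhill step would leave N10-H10 only moderately stretched. It expected H10-O6 to be long at that point.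

I turn to the calculation. A neural network potential named OrbMol v2 supplied both geometries and energies. The scale is gas-phase free energy (Grimme's treatment of low modes, 298 K, 1 atm), from the minimum at the start of the path; in that minimum the molecules form a single complex.

I want the height. The calculation puts the step at a 4.3 kcal/mol barrier. The blind guess of 2.5 kcal/mol for the barrier ended up 1.8 kcal/mol too low. The barrier starts from one conformer and arrangement of the partners, and a lower one is not ruled out.

Now H9. The reactant shows N9-H9 measuring 1.05 Å at the path's reactant end. At the saddle point I find N9-H9 of length 1.56 Å in the transition structure. I compare the bond that H9 forms. The product has O4-H9 of length 0.99 Å in the path's last minimum. The transition state has O4-H9 measuring 1.04 Å at the transition state.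

I want bond orders as well. GFN2-xTB supplied the bond orders, of Wiberg's kind. For H9, the saddle point shows O4-H9 with a bond order of 0.68 at the saddle point and N9-H9 with a bond order of 0.18. For H10, it shows N10-H10 with a bond order of 0.53 and H10-O6 with a bond order of 0.34. Two heavy-atom bonds belong here too, C1-O4 with a bond order of 1.07 and O6-C5 with a bond order of 1.28.

Last, the lengths around H10. The reactant has an N10-H10 length of 1.04 Å in the path's first minimum. The saddle point has an N10-H10 distance of 1.20 Å in the transition state. The guess of 1.17 Å for N10-H10 ended up 0.03 Å too short.

I take the bond that H10 forms. The product shows an H10-O6 distance of 1.00 Å in the path's last minimum. The saddle point shows an H10-O6 length of 1.32 Å at the saddle. The forecast of 1.38 Å for H10-O6 came out 0.06 Å too long. The potential mimics ωB97M-V in def2-TZVPD. The energy of the saddle point was lowered by three tenths of a kcal/mol, a correction fitted to DFT on related steps.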